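Start with what the drawing of `N#C[C@H]1C[C@H:9]2C[N:5]12` shows. N5 is a bridgehead nitrogen shared by two fused rings: a three-membered ring that it forms with C9 and a methylene carbon, and a four-membered ring that carries the cyano group on the carbon next to N5. C9 is the other bridgehead. It bears H9 and is bonded directly to N5. The cyano group itself sits across the four-membered ring from C9, on no reacting atom.

In the product `N#C[C@H]1C[C-:9]2C[NH+:5]12`, H9 has moved from carbon to the neighbouring nitrogen. C9-H9 breaks and N5-H9 forms in the same step, and the drawing leaves a formal negative charge on C9 and a formal positive charge on N5. Both rings stay intact as drawn. At the saddle point the reacting atoms N5, C9 and H9 make up a ring of three atoms.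

The saddle point and the minima on either side of it were optimised at B3LYP-D3(BJ)/def2-SVP, and every other level is an energy evaluation on those structures. How high is the climb for this hydrogen shift between two directly bonded atoms? How far does that number move when the functional and the basis set are exchanged?

One convention is needed before any energy: barriers are counted from the minimum at the reactant end of the path; unless something else is named they are given in electronic energy, in the gas phase, at B3LYP-D3(BJ)/def2-SVP.

For the hydrogen shift, with the saddle point and the minima on both sides kept as optimised at B3LYP-D3(BJ)/def2-SVP, the barrier in electronic energy above the minimum at the reactant end of the path in the gas phase comes to 62.8 kcal/mol at B3LYP/def2-SVP, 64.2 kcal/mol at M06-2X/def2-TZVP, 62.0 kcal/mol at ωB97M-V/def2-TZVP and 62.5 kcal/mol at B3LYP-D3(BJ)/def2-SVP.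

The energy of the charge-separated product is a separate matter. At the geometry's own level the calculation gives a reaction energy of 47.6 kcal/mol in electronic energy between the minima at the two ends of the path at B3LYP-D3(BJ)/def2-SVP in the gas phase. For the plain functional it gives a reaction energy of 47.9 kcal/mol in electronic energy between the minima at the two ends of the path at B3LYP/def2-SVP//B3LYP-D3(BJ)/def2-SVP in the gas phase. Next comes a reaction energy of 49.6 kcal/mol in electronic energy between the minima at the two ends of the path at M06-2X/def2-TZVP//B3LYP-D3(BJ)/def2-SVP in the gas phase. The remaining level yields a reaction energy of 47.2 kcal/mol in electronic energy between the minima at the two ends of the path at ωB97M-V/def2-TZVP//B3LYP-D3(BJ)/def2-SVP in the gas phase.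

Now the shifts in the barrier, taken in the same order. As for the dispersion correction, at B3LYP-D3(BJ)/def2-SVP, in electronic energy, the D3(BJ) dispersion term moves the barrier, counted from the minimum at the reactant end of the path, by 0.3 kcal/mol, which counts as about the same. For the next functional, going from B3LYP-D3(BJ)/def2-SVP to M06-2X/def2-TZVP//B3LYP-D3(BJ)/def2-SVP, in electronic energy in the gas phase, raises the barrier, counted from the minimum at the reactant end of the path, by 1.7 kcal/mol. Finally, going from B3LYP-D3(BJ)/def2-SVP to ωB97M-V/def2-TZVP//B3LYP-D3(BJ)/def2-SVP, in electronic energy in the gas phase, moves the barrier, counted from the minimum at the reactant end of the path, by 0.5 kcal/mol, which counts as about the same.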